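The forecaster had the drawing of the step and the bonds that change, and no number from the calculation. The step as drawn is `CO[C:2](=[CH2:8])[O:6][CH2:4][C:9](c1ccc([N+](=O)[O-])cc1)=[CH2:1]>>CO[C:2]([CH2:8][CH2:1][C:9](c1ccc([N+](=O)[O-])cc1)=[CH2:4])=[O:6]`. The step drawn here, read from left to right, is a Claisen-type [3,3]-sigmatropic rearrangement of an allyl vinyl or allyl aryl ether, sulfide or amine.

Start with the left side. C2 carries the methoxy group, a double bond to the methylene C8 and a single bond to O6. O6 leads on to the methylene C4, and C4 is joined to C9. C9 bears the nitrophenyl ring and a double bond to the methylene end C1. The right side shows a methyl ester at C2, with C8 now joined to C1 and a new double bond between C9 and C4. So C8-C1 forms and O6-C4 breaks. With that, C2-O6 rises to a double bond and C8-C2 drops to a single bond, while C4-C9 rises to a double bond and C9-C1 drops to a single bond. The six atoms C8, C2, O6, C4, C9 and C1 form the ring of the transition state. The path in question runs through a boat, with these atoms lying roughly as in the boat form of cyclohexane and not as in its chair form.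

The forecaster reasoned that the methoxy group on C2 would make C8 a stronger nucleophile and would help the carbonyl that grows at C2. It reasoned that the nitrophenyl ring on C9 would conjugate with the C9-C1 double bond and leave C1 poorer in electrons, so that C8 should attack it readily. The same ring was expected to stabilise the new double bond between C9 and C4 in the product, which should lower the barrier somewhat against an unsubstituted case. The forecaster judged that the boat should carry a penalty against the chair through eclipsing and poorer overlap of the two ends. The forecaster inferred its figure for the barrier from these points. The forecaster pictured a transition state loosely bound at both ends with the forming C8-C1 bond longer than the breaking O6-C4 bond. It guessed a length for each of these two bonds. It concluded that the transition state should be central.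

The first number to ask for is the height of the climb. Here the level is ωB97M-V/def2-TZVP//B3LYP-D3(BJ)/def2-SVP in the gas phase, energies are told in electronic energy and a barrier is measured from the reactant at its lowest located minimum, save where something else is named. The calculation arrives at a barrier that comes to 26.5 kcal/mol in electronic energy above the reactant at its lowest located minimum at ωB97M-V/def2-TZVP//B3LYP-D3(BJ)/def2-SVP in the gas phase. The blind forecast of 29.5 kcal/mol for the barrier in electronic energy above the reactant at its lowest located minimum at ωB97M-V/def2-TZVP//B3LYP-D3(BJ)/def2-SVP in the gas phase came out 3.0 kcal/mol too high. The step as a whole comes with a reaction energy of -37.2 kcal/mol in electronic energy between the reactant and the product, each at its lowest located minimum at ωB97M-V/def2-TZVP//B3LYP-D3(BJ)/def2-SVP in the gas phase.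

Now the geometry of the saddle point, which carries a single imaginary frequency of 505i cm-1. On the carbon-carbon side, the calculation has C8-C1 at 2.25 Å at the transition state. The forecast of 2.25 Å for C8-C1 came out exactly right, which counts as a hit. The finished bond shows C8-C1 at 1.54 Å at the product end of the path. The carbon-oxygen bond starts out with O6-C4 at 1.42 Å at the reactant end of the path, and the stretched bond comes in with O6-C4 at 1.70 Å at the transition state. The forecast of 1.95 Å for O6-C4 came out 0.25 Å too long. Of the stretching of the two forming and breaking bonds in the imaginary mode, C8-C1 makes up 48%; of the stretching of the two forming and breaking bonds in the imaginary mode, O6-C4 makes up 52%.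

How far has each change come? By bond order is meant the Wiberg bond order in the IAO basis, by charge the IAO charge, at B3LYP-D3(BJ)/def2-SVP. The two bonds that form and break show a bond order of 0.38 for C8-C1 at the transition state and a bond order of 0.60 for O6-C4. On the side of the ester carbonyl stand a bond order of 1.28 for C2-O6 and a bond order of 1.40 for C8-C2. On the side of the new alkene stand a bond order of 1.22 for C4-C9 and a bond order of 1.44 for C9-C1. C8-C1 stands at 38% of its change in bond order, and O6-C4 stands at 36% of its change in bond order. The two forming and breaking bonds have made 37% of their change in bond order on average. C8-C1 and O6-C4 are about equally far along at the transition state, with a synchronicity of 0.97 at the transition state. Along the path the bonds change in one stage. The blind forecast that the transition state would be central does not hold: the saddle point is early.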